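`Fc1ccc([C:5]#[N+:2][O-:3])cc1.C[C:7]#[C:9]C(F)(F)F`

Two bonds have to be made, C5-C7 and O3-C9, and no bond has to be broken outright. Two triple bonds have to give way, the one between C5 and N2 and the one between C7 and C9. Each of these pairs ends up joined inside a new ring. On the scheme the reaction is `Fc1ccc([C:5]#[N+:2][O-:3])cc1.C[C:7]#[C:9]C(F)(F)F>>C[c:7]1[c:5](-c2ccc(F)cc2)[n:2][o:3][c:9]1C(F)(F)F`. The step drawn here, read from left to right, is a 1,3-dipolar cycloaddition of a nitrile oxide to an alkyne.

In the nitrile oxide `[O-:3][N+:2]#[C:5]c1ccc(F)cc1`, C5 carries the fluorophenyl group, N2 sits in the middle with a formal plus charge, and O3 is the end atom with a formal minus charge. In the alkyne `C[C:7]#[C:9]C(F)(F)F`, C7 carries a methyl group and C9 carries the trifluoromethyl group. The alkyne has two different ends, so the pairing counts: the scheme joins C5 to C7 and O3 to C9. That closes a five-membered ring made of C5, N2, O3, C9 and C7. In the product `C[c:7]1[c:5](-c2ccc(F)cc2)[n:2][o:3][c:9]1C(F)(F)F`, the fluorophenyl group is still on C5, the methyl group on C7 and the trifluoromethyl group on C9. No atom leaves, so there is no by-product to draw, and everything in both starting materials ends up in that one ring compound. The fluorine on the benzene ring and the three fluorines of the trifluoromethyl group are drawn the same on both sides.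

Now to what the calculation says about getting there. What follows is electronic energy at B3LYP-D3(BJ)/def2-SVP in the gas phase wherever nothing else is named, with each barrier counted from the complex of the two partners. The bond orders are of Wiberg's kind, in the IAO basis and the charges are IAO charges. Along the path the bonds change in one stage.

How long are C5-C7 and O3-C9 at the top of the climb? 26% into the stretch of the path in which the bonds change, the electronic energy at B3LYP-D3(BJ)/def2-SVP in the gas phase stands at 18.4 kcal/mol above the complex of the two partners; C5-C7 is 2.28 Å long (bond order 0.23), O3-C9 is 2.24 Å long (0.20). Where exactly does the transition state lie? The transition state comes at 27% of the stretch of the path in which the bonds change. How high is that climb? The climb comes out as a barrier in electronic energy above the complex of the two partners at B3LYP-D3(BJ)/def2-SVP in the gas phase that comes to 18.4 kcal/mol. Beside it stands a barrier in electronic energy above the complex of the two partners at ωB97M-V/def2-TZVP//B3LYP-D3(BJ)/def2-SVP in the gas phase that comes to 19.5 kcal/mol. How far have the two new bonds come at the transition state? The two forming bonds have made 20% of their change in bond order at the transition state, on average: by that measure (under 40% early, over 60% late) it is early; where it lies on the way, in per cent of the stretch, is another measure.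

Then look again at C5-C7 and O3-C9, the two links that close the ring. 76% into the stretch of the path in which the bonds change, the electronic energy at B3LYP-D3(BJ)/def2-SVP in the gas phase stands at 22.1 kcal/mol below the complex of the two partners; C5-C7 is 1.64 Å long (bond order 0.97), O3-C9 is 1.75 Å long (0.80). At 76% of that stretch the path is not yet at its end: the energy there lies 48.7 kcal/mol above the minimum at the product end of the path. The calculation gives a reaction energy in electronic energy between the minima at the two ends of the path at B3LYP-D3(BJ)/def2-SVP in the gas phase that comes to -70.8 kcal/mol.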